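Start with the groups that sit on the reacting atoms in this reaction: `COC(=O)[C:9]#[N+:2][O-:6].C/[CH:4]=[N:5]/c1ccccc1>>COC(=O)[C:9]1=[N:2][O:6][C@H:4](C)[N:5]1c1ccccc1`. As drawn, from left to right, this step is a 1,3-dipolar cycloaddition of a nitrile oxide to an imine.

The nitrile oxide is a chain of three atoms, C9, N2 and O6. C9 carries a methyl ester group and is joined to N2 by a triple bond. N2 bears the formal positive charge, and O6, at the end of the chain, bears the formal negative charge. The imine has a double bond between C4 and N5. C4 carries a methyl group and one hydrogen, N5 carries a phenyl ring, and the drawing has these two groups trans across the double bond.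

Two bonds form, each joining one end of the chain to one end of the imine. The carbon end of the chain takes the imine nitrogen, as C9-N5 forms. The oxygen end takes the imine carbon, as O6-C4 forms. The C9-N2 triple bond drops to a double bond, and the N5-C4 double bond drops to a single bond.

What is new in the product is a five-membered ring, and the two formal charges are gone. C9 now bears N5 beside its ester group. C4 now bears O6 beside its methyl group and hydrogen, and it is drawn as a stereocentre. N5, with its phenyl ring, now has single bonds to both C9 and C4.

Electronic energies in the gas phase, barriers from the separated molecules; both levels on geometries from B3LYP-D3(BJ)/def2-SVP. At B3LYP/def2-SVP this step's barrier is 12.2 kcal/mol, at B3LYP-D3(BJ)/def2-SVP 3.3 kcal/mol: a move by -8.9 kcal/mol. The moves of 76 steps computed alike in its class have the median -7.6 kcal/mol; eight of ten are found in the span from -9.1 kcal/mol to -5.9 kcal/mol: this step lies inside that span. On a next step computed alike the B3LYP/def2-SVP barrier and the class's median together estimate the barrier that B3LYP-D3(BJ)/def2-SVP would give, allowance 1.7 kcal/mol: among the steps counted the allowance covered eight of ten or more. With no median added, this step's two barriers, 12.2 kcal/mol and 3.3 kcal/mol, are 8.9 kcal/mol apart; the class's median added gives a sum of 4.6 kcal/mol, 1.3 kcal/mol away: within the allowance. This step does not belong to the 76 steps counted.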